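`Fc1ccc([Se@:7]([CH2:3][CH3:2])=[O:6])cc1`

What sits on the reacting atoms? In the reactant, the selenium atom Se7 carries three partners: the oxygen O6, drawn double-bonded to it; a benzene ring with fluorine para to the selenium; and an ethyl group, joined through its methylene carbon C3. The methyl carbon C2 of that group stands next to C3 and bears the hydrogen H2. Se7 is drawn as a stereocentre. The reaction as drawn is `Fc1ccc([Se@:7]([CH2:3][CH3:2])=[O:6])cc1>>[CH2:2]=[CH2:3].Fc1ccc([Se:7][OH:6])cc1`.

As drawn, from left to right, this step is a selenoxide syn elimination.

Which bonds change? H2 passes from C2 to O6: H2-C2 breaks and H2-O6 forms. C3-Se7 breaks as well. C2-C3 rises to a double bond.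

What stands on the product side? Two molecules. One is ethene, in which C2 and C3 are the two methylene ends. In the other, Se7 carries the fluorinated ring and O6, and O6 carries the former H2. The selenium-oxygen bond, drawn double in the reactant, is drawn single in this product.

One level serves throughout, B3LYP-D3(BJ)/def2-SVP, and the energies are electronic; barriers are heights above the reactant at its lowest located minimum; nothing was optimised in a solvent model: the gas-phase geometries are kept, and the energy in such a model is computed on them as they are.

This step has a barrier of 19.1 kcal/mol in the gas phase and one of 20.6 kcal/mol in a conductor-like polarizable continuum model of toluene: a change of +1.5 kcal/mol.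

Among the steps counted for the class, 134 in all, eight of ten shifts lie from +0.4 kcal/mol to +1.5 kcal/mol, around a median of +1.1 kcal/mol; this step is one of the counted; it lies at the upper edge of that span.

When a further step of the class is taken up, add 1.1 kcal/mol to the value in the gas phase, and the result estimates that step's barrier in the conductor-like model of toluene; the margin on that is 0.7 kcal/mol, the span's greatest distance from the median; what the margin covers is the shift's spread among the counted steps, not a model's error; more than half of the median shift is margin here (0.7 kcal/mol of 1.1 kcal/mol): the direction carries to a further step, the size much less so.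

This step's barrier by the rule is 19.1 kcal/mol plus 1.1 kcal/mol, which is 20.2 kcal/mol; the calculation in the conductor-like model of toluene gives 20.6 kcal/mol, so that 0.4 kcal/mol lies between the two, inside the margin; without the 1.1 kcal/mol of the rule the gap is 1.5 kcal/mol. This step's gas-phase barrier is better taken from ωB97M-V/def2-TZVP, which on the same geometries gives 26.9 kcal/mol.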